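The methoxymethyl member: `C[CH2:7][OH:6].COCC[C:1](C)=[O:5]>>C[CH:7]=[O:6].COCC[C@H:1](C)[OH:5]`

The methoxycarbonyloxy member: `C[CH2:7][OH:6].COC(=O)OC[C:1](C)=[O:5]>>C[CH:7]=[O:6].COC(=O)OC[C@H:1](C)[OH:5]`

Each of the two reactions drawn here, read from left to right, is an uncatalysed transfer of two hydrogens from an alcohol to a carbonyl group.

Same in both members: the alcohol is ethanol, with C7 as its carbinol carbon bearing O6, H6 on O6 and H7 on C7; the partner is a methyl ketone whose carbonyl carbon C1 is double-bonded to O5. Ethanol hands over two hydrogens in one reaction step. H7 passes from C7 to C1: H7-C7 breaks and H7-C1 forms. H6 passes from O6 to O5: O6-H6 breaks and H6-O5 forms. C7-O6 rises to a double bond, and C1-O5 drops to a single bond.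

Besides its methyl, C1 carries a methylene carbon, and that methylene bears the one group that differs. In the methoxymethyl member the group is a methoxymethyl, a methylene joined through oxygen to a methyl; in the methoxycarbonyloxy member it is a methoxycarbonyloxy, an oxygen joined to a carbonyl carbon that carries a methoxy. The group stands on no atom that gains or loses a bond but on a neighbour of one: the methylene lies between it and C1. Ethanol ends as acetaldehyde in both. The ketone ends as a secondary alcohol, with the former H7 on C1 and the former H6 on O5; the methoxymethyl member's product keeps its ether, the methoxycarbonyloxy member's its carbonate.

The level B3LYP-D3(BJ)/def2-SVP and the gas phase apply to every barrier here; the two barriers have the same kind of zero: the separated molecules; at 1.0 kcal/mol or less a gap counts as too close to call; each structure is optimised at B3LYP-D3(BJ)/def2-SVP, and the harmonic frequencies are computed on it at the same level; a free energy here means 298.15 K and an ideal gas at 1 atm for every molecule; from two separated molecules a barrier in free energy also counts the free motion that is lost when the two move as one at the saddle point, which the electronic energy leaves out.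

In electronic energy one finds a barrier of 18.8 kcal/mol for the methoxymethyl member and of 20.1 kcal/mol for the methoxycarbonyloxy member; the gap is 1.3 kcal/mol, and the lower barrier is the methoxymethyl member's.

In free energy, the methoxymethyl member has a barrier of 29.2 kcal/mol and the methoxycarbonyloxy member one of 29.7 kcal/mol; the gap, 0.5 kcal/mol, is too close to call.

The change from electronic energy to free energy moves the methoxymethyl member's barrier by +10.4 kcal/mol and the methoxycarbonyloxy member's by +9.6 kcal/mol; the gap, the methoxycarbonyloxy member's barrier less the methoxymethyl member's, goes from +1.3 kcal/mol to +0.5 kcal/mol: a move of 0.8 kcal/mol.

Among 250 counted pairs that 226 reactions of the class form, the same change of the kind of energy moves a barrier by 9.8 kcal/mol in the median and a pair's gap by 0.5 kcal/mol, sizes without sign; eight of ten gaps move by 0.9 kcal/mol or less; counted over the 136 pairs whose gap is called in electronic energy: the same order in free energy in 110, the other order in none, too close to call in 26; this pair is one of those counted.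

When a further pair of the class is taken up, the gap in free energy is usually found within 0.9 kcal/mol of the gap in electronic energy; a barrier by itself moves by 9.8 kcal/mol in the median, at least twice as far as a gap (0.5 kcal/mol); what is counted is what the change of the kind of energy does to a pair's gap, not the error of the harmonic treatment.

For this pair the gap's move is 0.8 kcal/mol: within the 0.9 kcal/mol that covers eight cases of ten; and the order that is called in electronic energy cannot be called in free energy.

How often such an estimate holds was counted on some computed cases of the class; for further cases it may hold less often.

With the geometries unchanged, a better level, ωB97M-V/def2-TZVP, gives electronic barriers of 28.7 kcal/mol for the methoxymethyl member and 28.9 kcal/mol for the methoxycarbonyloxy member. By those values the two barriers are too close to rank.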